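The reactant `C[C:9]1=[C:4](Cc2ccccc2)[CH2:7]S[CH2:8]1` is a five-membered ring that holds one sulfur atom. C7 and C8 both stand next to that sulfur, and they carry the hydrogens H7 and H8. C7 is bonded to C4, which bears the benzyl group. C8 is bonded to C9, which bears the methyl group. C4 and C9 share the drawn double bond, so neither group sits on a carbon that gives up a hydrogen.

What happens to these atoms? Read from left to right, the step is `C[C:9]1=[C:4](Cc2ccccc2)[CH2:7]S[CH2:8]1>>C[c:9]1[c:4](Cc2ccccc2)[cH:7]s[cH:8]1.[H][H]`.

The step drawn here, read from left to right, is a loss of dihydrogen from a five-membered ring (a 1,4-elimination across the ring).

H7-H8 forms, and H7-C7 and C8-H8 break. C7-C4 and C9-C8 gain double-bond character, and C4-C9 drops to a single bond.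

What should this cost? From the structures one would expect the two hydrogens to have to approach each other across the ring with their carbon-hydrogen bonds largely broken. The forecaster reasoned that the forming ring would pay back this cost only in part. It thought a thiophene ring should gain less stabilization than a benzene ring would, and that this should raise the barrier. The forecaster expected the step to be not strongly downhill, and that this would raise the barrier too. The forecaster reasoned that trading two carbon-hydrogen bonds for one hydrogen-hydrogen bond would be costly. The step was expected to end uphill on the electronic-energy surface.

How high is the saddle point? Here the level is ωB97M-V/def2-TZVP//B3LYP-D3(BJ)/def2-SVP in the gas phase, energies are told in electronic energy and a barrier is measured from the reactant at its lowest located minimum, save where something else is named. The calculation places it at a barrier of 63.5 kcal/mol at ωB97M-V/def2-TZVP//B3LYP-D3(BJ)/def2-SVP in the gas phase, in electronic energy, above the reactant at its lowest located minimum. The blind forecast of 50.0 kcal/mol for the barrier in electronic energy above the reactant at its lowest located minimum at ωB97M-V/def2-TZVP//B3LYP-D3(BJ)/def2-SVP in the gas phase came out 13.5 kcal/mol too low.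

What becomes of that figure in the other kinds of energy? Zero-point energy brings a barrier of 58.8 kcal/mol at ωB97M-V/def2-TZVP//B3LYP-D3(BJ)/def2-SVP in the gas phase, in electronic energy with zero-point energy, above the reactant at its lowest located minimum. Enthalpy comes next, with a barrier of 58.3 kcal/mol at ωB97M-V/def2-TZVP//B3LYP-D3(BJ)/def2-SVP in the gas phase, in enthalpy, above the reactant at its lowest located minimum. The harmonic treatment of free energy yields a barrier of 59.9 kcal/mol at ωB97M-V/def2-TZVP//B3LYP-D3(BJ)/def2-SVP in the gas phase, in free energy (harmonic, 1 atm), above the reactant at its lowest located minimum. Treating the low modes after Grimme yields a barrier of 59.5 kcal/mol at ωB97M-V/def2-TZVP//B3LYP-D3(BJ)/def2-SVP in the gas phase, in free energy (low modes after Grimme, 1 atm), above the reactant at its lowest located minimum.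

One choice remains. For a dissolved species, the standard state of a free energy is the reference concentration at which that free energy is counted. The harmonic route on the molar footing comes to a barrier of 59.9 kcal/mol at ωB97M-V/def2-TZVP//B3LYP-D3(BJ)/def2-SVP in the gas phase, in free energy (harmonic, 1 M), above the reactant at its lowest located minimum. The Grimme route on that footing comes to a barrier of 59.5 kcal/mol at ωB97M-V/def2-TZVP//B3LYP-D3(BJ)/def2-SVP in the gas phase, in free energy (low modes after Grimme, 1 M), above the reactant at its lowest located minimum.

Where does the step lead? The path has a reaction energy of 15.1 kcal/mol at ωB97M-V/def2-TZVP//B3LYP-D3(BJ)/def2-SVP in the gas phase, in electronic energy, between the minima at the two ends of the path. The geometry method has a reaction energy of 14.4 kcal/mol at B3LYP-D3(BJ)/def2-SVP in the gas phase, in electronic energy, between the minima at the two ends of the path. The separated species have a reaction energy of 16.2 kcal/mol at ωB97M-V/def2-TZVP//B3LYP-D3(BJ)/def2-SVP in the gas phase, in electronic energy, between the separate, relaxed molecules of the two sides. The blind forecast of 8.0 kcal/mol for the reaction energy in electronic energy between the separate, relaxed molecules of the two sides at ωB97M-V/def2-TZVP//B3LYP-D3(BJ)/def2-SVP in the gas phase came out 8.2 kcal/mol too low.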